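`[H]/[N:8]=[C:1](\N)C(N)[CH:5]([CH:4]=C)[NH2:9]`

Question: how does the vinyl group move from C5 to C1 in `[H]/[N:8]=[C:1](\N)C(N)[CH:5]([NH2:9])[CH:4]=C`, and how high is the barrier?

Start with what the drawn structure shows. C1 is the carbon of an amidine unit: it is doubly bonded to the imino nitrogen N8 and carries an amino group. Next to C1 stands a carbon with an amino group of its own, and this carbon links C1 to C5. C5 bears the amine nitrogen N9, which holds H9, and the vinyl group, attached through C4. In the product `[H]/[N:9]=[CH:5]/C(N)[C:1](N)([NH2:8])[CH:4]=C` the vinyl group sits on C1. With labels the step is `[H]/[N:8]=[C:1](\N)C(N)[CH:5]([CH:4]=C)[NH2:9]>>[H]/[N:9]=[CH:5]/C(N)[C:1](N)([NH2:8])[CH:4]=C`. Four bonds are redrawn. C1-C4 forms and C5-C4 breaks. N8-H9 forms and N9-H9 breaks. C5-N9 rises to a double bond, while C1-N8 drops to a single bond. The reacting atoms H9, N9, C5, C4, C1 and N8 make up a ring of six atoms at the transition state.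

What would one expect from these structures alone? The forecaster reasoned that passing a hydrogen between two nitrogens is the easy part, so this motion should run in front of the carbon skeleton. It reasoned that C5 would then take on imine character and that its bond to the vinyl carbon would weaken. The exchange of the two carbon-carbon bonds was expected to be the costly part, since a saturated bond would have to be given up and C1 would have to become saturated. The forecaster concluded that the barrier would be high. It expected a late transition state, and it expected a path in two stages through one transition state, with hydrogen motion and then the skeleton.

Now follow the path. Two conventions are needed: energies are given in electronic energy at B3LYP-D3(BJ)/def2-SVP in the gas phase, unless something else is named, and a barrier is counted from the minimum at the reactant end of the path; and the charges are IAO charges and the bond orders are of Wiberg's kind, in the IAO basis. At the reactant end of the stretch, look at where H9 stands between the two nitrogens and at how distant C4 is from C1: 1% into the stretch of the path in which the bonds change, the electronic energy at B3LYP-D3(BJ)/def2-SVP in the gas phase stands at 18.2 kcal/mol above the minimum at the reactant end of the path; C1-C4 is 2.66 Å long (bond order 0.01), N8-H9 is 1.82 Å long (0.10), C5-C4 is 1.69 Å long (0.92), N9-H9 is 1.03 Å long (0.82).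

Which of the bonds change one after the other? For the hydrogen and the new carbon-carbon bond, along the path N8-H9 changes before C1-C4. For the two carbon-carbon bonds, along the path C1-C4 lags behind C5-C4. On the two bonds to H9, along the path N9-H9 and N8-H9 change together. On the sequence of hydrogen arrival and vinyl departure: the blind forecast that N8-H9 would change before C5-C4 along the path stays open: the calculation does not settle it.

Where is the top of the path? The calculation finds that the transition state lies at 48% of the stretch of the path in which the bonds change. On its position: the blind forecast that the transition state would be late holds: judged by how far the bond changes have come, the transition state is late. On the shape of the path: the forecast that the path would run in two stages does not hold: the path has a single stage.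

How high is the top? The calculation gives a barrier of 64.2 kcal/mol in electronic energy above the minimum at the reactant end of the path at B3LYP-D3(BJ)/def2-SVP in the gas phase. On the same geometries it gives a barrier of 70.3 kcal/mol in electronic energy above the minimum at the reactant end of the path at ωB97M-V/def2-TZVP//B3LYP-D3(BJ)/def2-SVP in the gas phase. On the height: the blind forecast of 45.0 kcal/mol for the barrier in electronic energy above the minimum at the reactant end of the path at B3LYP-D3(BJ)/def2-SVP in the gas phase came out 19.2 kcal/mol too low.

Finally, go to the product end of the stretch and look at the same four bonds, above all at C4 between its two carbon partners: 99% into the stretch of the path in which the bonds change, the electronic energy at B3LYP-D3(BJ)/def2-SVP in the gas phase stands at 32.5 kcal/mol above the minimum at the reactant end of the path; C1-C4 is 1.71 Å long (bond order 0.87), N8-H9 is 1.02 Å long (0.86), C5-C4 is 2.58 Å long (0.02), N9-H9 is 1.98 Å long (0.06).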